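How high is the barrier for this hydrogen to move along the chain, and does the number change with the level of theory?

Good question, and the drawing is the place to start: `O=[N+]([O-])c1cccc(/[C:8]([CH:3]=[CH2:10])=[CH:5]/[CH:7]=[CH:11]\[CH3:2])c1>>O=[N+]([O-])c1cccc([C:8](=[CH:3]/[CH3:10])/[CH:5]=[CH:7]\[CH:11]=[CH2:2])c1`. On the left, C2 is a methyl carbon bound to C11, and H2 is one of its hydrogens. C10 is the methylene end of a vinyl group, joined through C3 to C8. C8 also carries the phenyl ring, whose nitro group stands meta to the chain. Between C2 and C10 lie C11, C7, C5, C8 and C3, with double bonds drawn at C11-C7, C5-C8 and C3-C10. On the right, C10 has become a methyl carbon and C2 a methylene end. So H2-C2 breaks and H2-C10 forms. C2-C11, C7-C5 and C8-C3 each rise to a double bond, while C11-C7, C5-C8 and C3-C10 each drop to a single bond.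

The step drawn here, read from left to right, is a [1,7]-sigmatropic hydrogen shift.

The saddle point and the minima on both sides were optimised at B3LYP-D3(BJ)/def2-SVP, in the gas phase, and every other level here is a single point on those geometries. That leaves three open questions. How high is the barrier at each level? What separates the two ends of the step? And how far does each barrier lie from the one at the geometry's own level?

Barriers are counted from the reactant at its lowest located minimum; unless something else is named they are given in electronic energy, in the gas phase, at B3LYP-D3(BJ)/def2-SVP. For this step the calculation arrives at a 21.6 kcal/mol barrier in electronic energy above the reactant at its lowest located minimum at B3LYP-D3(BJ)/def2-SVP in the gas phase. The first single point keeps the basis set and gives a 23.6 kcal/mol barrier in electronic energy above the reactant at its lowest located minimum at B3LYP/def2-SVP//B3LYP-D3(BJ)/def2-SVP in the gas phase. The second changes the basis set and yields a 24.7 kcal/mol barrier in electronic energy above the reactant at its lowest located minimum at B3LYP/6-31G(d)//B3LYP-D3(BJ)/def2-SVP in the gas phase. The third keeps that basis set under another functional and brings a 25.0 kcal/mol barrier in electronic energy above the reactant at its lowest located minimum at M06-2X/6-31G(d)//B3LYP-D3(BJ)/def2-SVP in the gas phase.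

Now the two ends of the step. Here the calculation has a reaction energy in electronic energy between the separate, relaxed molecules of the two sides at B3LYP-D3(BJ)/def2-SVP in the gas phase that comes to 1.4 kcal/mol. The first single point supplies a reaction energy in electronic energy between the separate, relaxed molecules of the two sides at B3LYP/def2-SVP//B3LYP-D3(BJ)/def2-SVP in the gas phase that comes to 2.5 kcal/mol. The second supplies a reaction energy in electronic energy between the separate, relaxed molecules of the two sides at B3LYP/6-31G(d)//B3LYP-D3(BJ)/def2-SVP in the gas phase that comes to 2.3 kcal/mol. The third supplies a reaction energy in electronic energy between the separate, relaxed molecules of the two sides at M06-2X/6-31G(d)//B3LYP-D3(BJ)/def2-SVP in the gas phase that comes to 1.0 kcal/mol.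

Last come the barriers set against the geometry's own level, beginning with the dispersion term. At B3LYP-D3(BJ)/def2-SVP, in electronic energy, the D3(BJ) dispersion term lowers the barrier, counted from the reactant at its lowest located minimum, by 2.0 kcal/mol. For the second single point, in electronic energy in the gas phase, the change from B3LYP-D3(BJ)/def2-SVP to B3LYP/6-31G(d)//B3LYP-D3(BJ)/def2-SVP raises the barrier, counted from the reactant at its lowest located minimum, by 3.1 kcal/mol. For the third, in electronic energy in the gas phase, the change from B3LYP-D3(BJ)/def2-SVP to M06-2X/6-31G(d)//B3LYP-D3(BJ)/def2-SVP raises the barrier, counted from the reactant at its lowest located minimum, by 3.4 kcal/mol.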